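The account begins at the reactant end of the path, before any bond has started to change. The reaction as drawn is `CC(C)(C)C[C@@:3]1([N:2](C)C)[N:6]=[N:9]1>>CC(C)(C)C[C:3][N:2](C)C.[N:6]#[N:9]`. The step drawn here, read from left to right, is a loss of dinitrogen from a diazirine to a carbene.

The reactant, `C[N:2](C)[C:3]1(CC(C)(C)C)[N:6]=[N:9]1`, is a single neutral molecule with eight carbon atoms and three nitrogen atoms. Its three-membered ring is made of one carbon, C3, and two nitrogens, N6 and N9. N6 and N9 are joined to each other by a double bond, and each of them is joined to C3 by a single bond. Neither ring nitrogen bears a substituent. C3 is the one ring atom with groups on it, and it carries two: a dimethylamino group, attached through its nitrogen N2, and a neopentyl group, attached through a methylene carbon. N2 bears two methyl groups. The methylene carbon stands between C3 and a quaternary carbon that bears three methyl groups, which makes up a tert-butyl group one atom away from C3. In the reactant, then, C3 is bonded to four atoms: N2, N6, N9 and the methylene carbon.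

Going to the right of the arrow, two bonds break: C3-N6 and C3-N9. Both are bonds of the ring, and both end at the same carbon, so the ring opens at C3 and neither product contains a ring. The bond N6-N9 remains and rises to a triple bond, which gives dinitrogen, `N#N`, as a separate molecule. The two ring nitrogens thus leave as one unit with nothing attached. No bond in the list of changes is a new one between atoms that were apart. The other product, `CC(C)(C)C[C:3][N:2](C)C`, keeps everything on C3 that lay outside the ring. There C3 is bonded to two atoms, N2 and the methylene carbon, and it is the carbene centre. N2-C3 is drawn as a single bond on both sides of the arrow, and N2 keeps its two methyl groups. The neopentyl group stays on C3 as drawn.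

At B3LYP-D3(BJ)/def2-SVP in the gas phase: electronic energies, counted from the minimum at the reactant end of the path; a bond's progress is the share made of its change in Wiberg bond order between the path's two ends. This step's barrier is 16.1 kcal/mol and its reaction energy -18.7 kcal/mol. At the saddle point C3-N6 measures 1.67 Å (bond order 0.74) and C3-N9 measures 1.97 Å (bond order 0.53). At the saddle point the two breaking bonds have come 32% of their way on the mean; its class, 54 steps computed alike, has a median of 37%, with eight of ten from 31% to 42%: this step lies at the lower edge of that span, within a point of its end. These steps split at their median reaction energy, +2.2 kcal/mol: the half with the lower reaction energies has its saddle points at a median of 35%, the other half at 41%: in this class the bonds have come less far at the saddle points of the steps with the lower reaction energies; this step is of the half with the lower reaction energies. Three classes computed alike, in the order of their median reaction energies, each with that median and with the median of how far the bonds have come at its saddle points: 359 steps of the kind a 1,3-dipolar cycloaddition of an azimine to an alkyne: -50.3 kcal/mol, 30%; 32 steps of the kind a 1,3-dipolar cycloaddition of a nitrone to a thiocarbonyl group: -15.2 kcal/mol, 34%; this step's own class, 54 steps: +2.2 kcal/mol, 37%. A next step of this step's class has 6 points to allow for around the class's median: eight of ten or more of its steps keep within that; less far the lower that next step's reaction energy. At the more reliable ωB97M-V/def2-TZVP the median reaction energy for this step's class would be about -3 kcal/mol in place of +2.2 kcal/mol, so over half of the steps counted for it are downhill, not uphill.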